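The question: how far apart do two kinds of calculation on one set of geometries put the barrier of the step `C[C:9](C[N:7](C)[C:6](=O)O)=[CH2:8]>>C[C@:9]1([CH2:8][C:6](=O)O)C[N:7]1C`, and what allowance does that leave for a next step of its class?

The reactant `[CH2:8]=[C:9](C)C[N:7](C)[C:6](=O)O` is a carbamic acid: C6 is a carboxyl carbon with a carbonyl oxygen and a hydroxyl group, and it sits on N7, which also bears a methyl group and a methylene group leading to C9, while C9 bears a methyl group and is double-bonded to the terminal methylene carbon C8.

In this step a carbon-carbon bond forms, a carbon-nitrogen bond forms, a carbon-nitrogen bond breaks and a carbon-carbon double bond becomes a single bond; the steps of its class, steps that start from one molecule, taken from two public data sets and computed anew, all share this pattern of bonds between the same elements. The class takes in which changing bonds share an atom and leaves out all else in a structure; in size the members go up to 10 non-hydrogen atoms.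

N7-C6 breaks, and C6, with both its oxygens, forms the new bond C6-C8 to the methylene end of the double bond. N7-C9 forms in the same step, and C9-C8 drops to a single bond. At the saddle point the reacting atoms C6, N7, C9 and C8 form a ring of four atoms. The product `C[N:7]1C[C@:9]1(C)[CH2:8][C:6](=O)O` is an aziridine: its new three-membered ring holds N7, C9 and the methylene carbon that joined them in the reactant. C8 is now a methylene group between C9 and the carboxyl carbon C6, which gives the product an acetic acid side chain on the quaternary C9.

Geometries from B3LYP-D3(BJ)/def2-SVP; on them electronic energies in the gas phase, barriers from the minimum at the reactant end of the path. This step's barrier is 71.8 kcal/mol at B3LYP-D3(BJ)/def2-SVP and 70.5 kcal/mol at ωB97M-V/def2-TZVP: it moves by -1.3 kcal/mol. The class's own record, 182 steps computed alike: a median move of -1.7 kcal/mol, eight of ten from -3.8 kcal/mol to +2.4 kcal/mol: this step lies inside that span. A median move of -1.7 kcal/mol is less than the scatter around it: the allowance counts for more than the median; for a next step of this class computed alike, add the class's median to its barrier at B3LYP-D3(BJ)/def2-SVP and allow 4.1 kcal/mol either way for the barrier at ωB97M-V/def2-TZVP: it held in eight of ten or more of these steps. This step's own barriers, 71.8 kcal/mol at B3LYP-D3(BJ)/def2-SVP and 70.5 kcal/mol at ωB97M-V/def2-TZVP, differ by 1.3 kcal/mol; once the median is added the distance is 0.4 kcal/mol (the sum: 70.1 kcal/mol): within the allowance. This step is itself among the 182 steps counted.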